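Bonds to account for in `CS[C@]1(C)C[C@@H:6]2[CH:9]=[N:4][C@H:8]1[N:3]=[N:7]2>>CS[C@]1(C)C[CH:6]=[CH:9][N:4]=[CH:8]1.[N:7]#[N:3]`: C6-N7 and N3-C8 are the ones that break, and no new pair of atoms gets bonded. The step drawn here, read from left to right, is a retro-Diels-Alder loss of dinitrogen from the bicyclic adduct of an azine and an alkene.

Reactant: a cage with bridgeheads C6 and C8, each carrying one hydrogen and each drawn as a stereocentre. Three two-atom bridges span them, and every ring of the cage is six-membered. One bridge is the azo unit, with N7 on C6, N3 on C8 and a double bond between the two nitrogens. Another is C9 on C6 and N4 on C8, double-bonded to each other, with one hydrogen on C9. The remaining bridge has a methylene on C6 and, on C8, an unlabelled carbon carrying a methylthio group and a methyl group.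

Products: dinitrogen, made of N7 and N3, and a six-membered ring with N4 as its one nitrogen. N7-N3 rises to a triple bond. C6-C9 rises to a double bond. C8-N4 rises to a double bond. N4-C9 drops to a single bond. C6, C9 and C8 each carry one hydrogen in the product ring, and C6 and C8 are drawn with no stereocentre there.

Both levels are run on one set of geometries, from B3LYP-D3(BJ)/def2-SVP; all energies are electronic energies in the gas phase; a reaction energy is the difference between the separate, relaxed molecules of the two sides. From M06-2X/def2-TZVP to ωB97M-V/def2-TZVP this step's reaction energy goes from -38.6 kcal/mol to -36.2 kcal/mol; the shift is +2.4 kcal/mol. In this class, with 538 steps counted, the median shift is +2.1 kcal/mol and eight of ten fall between +1.8 kcal/mol and +2.5 kcal/mol; this step is among those counted and lies inside that span. Given a further step of the class, add 2.1 kcal/mol to its reaction energy at M06-2X/def2-TZVP to estimate the one at ωB97M-V/def2-TZVP, allowing 0.4 kcal/mol, as far as that span reaches from the median; such a margin covers the move from one level to the other and says nothing of the error left at the second. Worked on this step, -38.6 kcal/mol plus 2.1 kcal/mol makes -36.5 kcal/mol; the value computed at ωB97M-V/def2-TZVP is -36.2 kcal/mol, a gap of 0.3 kcal/mol, inside the margin.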